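Which bonds have to be made and broken in `CC[C:7]1=[CH:6][C:9](=O)[C@H:1]1Cl>>CC/[C:7]([CH:6]=[C:9]=O)=[CH:1]/Cl`? C9-C1 breaks. C9-C6 rises to a double bond. C7-C1 rises to a double bond. C6-C7 drops to a single bond. No bond joins two atoms that stood apart in the reactant, so the list holds one bond lost and three bonds that change their order.

What does the starting structure look like? `CC[C:7]1=[CH:6][C:9](=O)[C@H:1]1Cl` is a cyclobutenone, a four-membered ring of C1, C6, C7 and C9. C9 carries the carbonyl oxygen. C6 carries one hydrogen and is double-bonded to C7, and C7 carries the ethyl group. C1 lies between C7 and C9, carries the chlorine and one hydrogen, and is the stereocentre of the ring.

What does the end of the step look like? `CC/[C:7]([CH:6]=[C:9]=O)=[CH:1]/Cl` has no ring. Its four former ring carbons make up an open chain that runs from C1 through C7 and C6 to C9, with the oxygen on C9. C9 has double bonds to C6 and to the oxygen, and this end of the chain is a ketene. C1 is double-bonded to C7 and still carries the chlorine and its hydrogen. As drawn, the chlorine stands trans to the ethyl group across that double bond.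

What stays where it was? The ethyl group stays on C7, the hydrogen on C6, the oxygen on C9 and the chlorine on C1. Nothing enters and nothing leaves, so reactant and product are isomers. The drawings hold two double bonds at the start and three at the end, the one to oxygen counted both times.

How high is the saddle point between these two structures?

No structure was relaxed in a solvent: each number there rests on single points at the gas-phase geometries and is set against the gas phase; energies are electronic, at B3LYP-D3(BJ)/def2-SVP, the barrier counted from the minimum at the reactant end of the path; 0.5 kcal/mol or less counts as about the same. The calculation gives this ring opening a barrier of 33.7 kcal/mol in the gas phase.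

For acetonitrile, the conductor-like model raises the barrier by 1.5 kcal/mol; SMD raises it by 2.1 kcal/mol. For toluene, the conductor-like model raises the barrier by 0.8 kcal/mol; SMD raises it by 1.5 kcal/mol. Of the two solvents in the conductor-like model, acetonitrile gives the higher barrier, by 0.7 kcal/mol.

The charges are IAO charges. The labelled atoms are the ring carbons C1, C6, C7 and C9 as drawn, and at them C9-C1 breaks, C9-C6 and C7-C1 each rise to a double bond, and C6-C7 drops to a single bond. At the transition state the labelled atoms bear 0.26 e more charge, signs aside, than at the reactant end of the path. Of every 100 steps computed alike whose labelled atoms bear over 0.10 e more charge, signs aside, at the transition state, acetonitrile in the conductor-like model lowers the barrier in 64, leaves it about the same in 20 and raises it in 16: this step is one of the 16 with the higher barrier; in SMD acetonitrile raises this step's barrier.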